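The bonds to be made and broken are read off the named atoms of `C[CH:7]=[CH2:4].N[CH:2](O)[CH:8](N)O>>N/[C:2](O)=[C:8](\N)O.C[CH2:7][CH3:4]`. The bonds that change in this step: two carbon-hydrogen bonds form, two carbon-hydrogen bonds break, a carbon-carbon single bond becomes a double bond and a carbon-carbon double bond becomes a single bond; the members of its class, steps that start from two molecules, drawn from a public data set and recomputed here, share this pattern. The sorting looks at the changing bonds and at which of them share an atom, at nothing beyond in the molecules; the members hold up to 10 non-hydrogen atoms. Two bonds have to be made, C7-H8 and C4-H2, and two have to be broken, H8-C8 and H2-C2. One reactant, `[CH2:4]=[CH:7]C`, is propene: C7 is the inner alkene carbon and bears a methyl group and one hydrogen, and C4 is the terminal methylene end. The other reactant, `N[CH:2](O)[CH:8](N)O`, is ethane with an amino group and a hydroxyl group on each carbon. In it, C2 carries H2 as its only hydrogen and C8 carries H8 as its only hydrogen. The new bond C7-H8 joins the inner alkene carbon to the hydrogen of C8, and the new bond C4-H2 joins the methylene end to the hydrogen of C2. At the saddle point the reacting atoms C7, C4, H2, C2, C8 and H8 form a ring of six atoms. C8-C2 rises to a double bond, and each of its carbons now bears an amino group and a hydroxyl group, in `N/C(O)=C(\N)O`; C7-C4 drops to a single bond, and C4 is now a methyl carbon and C7 a methylene carbon, in propane, `CCC`. In this class two molecules meet at the saddle point; level, geometries and harmonic frequencies: B3LYP-D3(BJ)/def2-SVP, gas phase; both barriers count from the separated molecules. A barrier with zero-point energy is the electronic barrier plus the change in the energy that vibrations retain at absolute zero. -4.3 kcal/mol: that is the correction of this step, whose barrier is 47.2 kcal/mol in electronic energy and 42.9 kcal/mol with zero-point energy. Over 74 counted steps of the class: a median correction of -3.3 kcal/mol, -4.0 kcal/mol to -2.7 kcal/mol for four in five; this step's correction lies under that range. The rule to carry over: electronic barrier less 3.3 kcal/mol gives the barrier with zero-point energy, within 0.7 kcal/mol for at least four in five counted steps. For this step the median correction gives 43.9 kcal/mol, the computed barrier 42.9 kcal/mol: a gap of 1.0 kcal/mol, outside the margin. With the geometries unchanged, a better level, ωB97M-V/def2-TZVP, gives this step an electronic barrier of 58.7 kcal/mol.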